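Let us start with what we can read off the board: `C=CC[N:4]=[N+:3]=[N-:6].C[C:7](C)=[CH:1][N+](=O)[O-]>>C=CC[N:4]1[N:3]=[N:6][C@H:1]([N+](=O)[O-])[C:7]1(C)C`. On the left, N4 carries the allyl group at one end of the chain N4, N3, N6. In the other molecule, C7 carries two methyl groups, and C1 carries the nitro group and one hydrogen. The product on the right holds a five-membered ring.

The step drawn here, read from left to right, is a 1,3-dipolar cycloaddition of an azide to an alkene.

Two bonds form, N4-C7 and N6-C1, while C7-C1 and N3-N4 each drop to a single bond.

What should we make of this from the structures alone? The forecaster expected the nitro group to leave the alkene short of electrons. It reasoned that the terminal atom N6 should attack C7 as the carbon remote from the nitro group, a premise that is probably mistaken, since the nucleophilic end of an azide is the substituted nitrogen, here N4. The drawing joins N6 to C1 and N4 to C7. On that premise, the forecaster mistook this pairing, the matched one by the usual polarities, for an electronic mismatch that should raise the barrier. It argued that the two methyl groups on C7 and the allyl group on N4 should raise the barrier further. The forecaster assumed that trading two pi bonds for two sigma bonds should release energy, but that lost conjugation between the nitro group and the alkene and a price at the quaternary carbon should trim that release.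

Now we need a height for the climb. Here the level is ωB97M-V/def2-TZVP//B3LYP-D3(BJ)/def2-SVP in the gas phase, energies are told in electronic energy and a barrier is measured from the separated molecules, save where something else is named. For this step the calculation has a barrier of 17.6 kcal/mol in electronic energy above the separated molecules at ωB97M-V/def2-TZVP//B3LYP-D3(BJ)/def2-SVP in the gas phase. On the height itself, the blind forecast of 25.0 kcal/mol for the barrier in electronic energy above the separated molecules at ωB97M-V/def2-TZVP//B3LYP-D3(BJ)/def2-SVP in the gas phase proved 7.4 kcal/mol too high.

Let us walk through the kinds of energy from there. Zero-point energy is the opening correction, and with it we stand at a barrier of 18.8 kcal/mol in electronic energy with zero-point energy above the separated molecules at ωB97M-V/def2-TZVP//B3LYP-D3(BJ)/def2-SVP in the gas phase. The enthalpy of activation is the heat that must go in at constant pressure to bring the starting molecules to the saddle point. We write down a barrier of 18.1 kcal/mol in enthalpy above the separated molecules at ωB97M-V/def2-TZVP//B3LYP-D3(BJ)/def2-SVP in the gas phase. Free energy comes next, and here we have a barrier of 33.3 kcal/mol in free energy (harmonic, 1 atm) above the separated molecules at ωB97M-V/def2-TZVP//B3LYP-D3(BJ)/def2-SVP in the gas phase. Grimme's treatment of the low modes brings a barrier of 33.2 kcal/mol in free energy (low modes after Grimme, 1 atm) above the separated molecules at ωB97M-V/def2-TZVP//B3LYP-D3(BJ)/def2-SVP in the gas phase. The other standard state then brings a barrier of 31.3 kcal/mol in free energy (low modes after Grimme, 1 M) above the separated molecules at ωB97M-V/def2-TZVP//B3LYP-D3(BJ)/def2-SVP in the gas phase.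

There is a second place to start the count, the minimum at the reactant end of the path. From there the calculation has a barrier of 22.7 kcal/mol in electronic energy above the complex of the two partners at ωB97M-V/def2-TZVP//B3LYP-D3(BJ)/def2-SVP in the gas phase. That same minimum also carries a barrier of 25.1 kcal/mol in free energy (low modes after Grimme, 1 atm) above the complex of the two partners at ωB97M-V/def2-TZVP//B3LYP-D3(BJ)/def2-SVP in the gas phase.

How far apart do the two zeros lie? Counted from the complex of the two partners the barrier in electronic energy at B3LYP-D3(BJ)/def2-SVP in the gas phase is 7.7 kcal/mol higher than counted from the separated molecules. One caution: in a basis of this size each partner borrows the other's basis functions once the two are close, which lowers the complex and the transition state by a few kcal/mol against the separated molecules (basis-set superposition).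

Where does the step lead? The path ends with a reaction energy that comes to -24.9 kcal/mol in electronic energy between the minima at the two ends of the path at ωB97M-V/def2-TZVP//B3LYP-D3(BJ)/def2-SVP in the gas phase. We also write down a reaction energy that comes to -19.5 kcal/mol in electronic energy between the minima at the two ends of the path at B3LYP-D3(BJ)/def2-SVP in the gas phase. We close the column with a reaction energy that comes to -30.0 kcal/mol in electronic energy between the separate, relaxed molecules of the two sides at ωB97M-V/def2-TZVP//B3LYP-D3(BJ)/def2-SVP in the gas phase. The blind forecast of -21.0 kcal/mol for the reaction energy in electronic energy between the separate, relaxed molecules of the two sides at ωB97M-V/def2-TZVP//B3LYP-D3(BJ)/def2-SVP in the gas phase proved 9.0 kcal/mol too high.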